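`C[C:5]1=[C:6](c2ccncc2)[CH2:4][C:2](=[O:8])[CH2:7]1`

A methyl group sits on C5 and a pyridyl group on C6, the two carbons joined by the double bond of `C[C:5]1=[C:6](c2ccncc2)[CH2:4][C:2](=[O:8])[CH2:7]1`. C4 stands next to C6 and C7 next to C5. Both are methylene groups, and both are bonded to the carbonyl carbon C2, which carries O8. The ring of this ketone has five members. The step as drawn is `C[C:5]1=[C:6](c2ccncc2)[CH2:4][C:2](=[O:8])[CH2:7]1>>C[C:5]([C:6](c1ccncc1)=[CH2:4])=[CH2:7].[C-:2]#[O+:8]`. As drawn, from left to right, this step is a cheletropic loss of carbon monoxide from a cyclic ketone to a diene.

The drawing fixes which bonds must change. C4-C2 and C7-C2 break, and these are the only two bonds lost outright, both of them at C2. C4-C6 rises to a double bond, and so does C5-C7, while C6-C5 drops to a single bond. C2-O8 rises to the triple bond of carbon monoxide, `[C-]#[O+]`. The four remaining ring carbons stay linked as the chain C4, C6, C5, C7 in the diene `[CH2:7]=[C:5](C)[C:6](=[CH2:4])c1ccncc1`. In that diene C4 and C7 are the methylene ends, and C5 and C6 are the inner carbons that still bear the methyl and pyridyl groups.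

From these structures, one would expect the reaction to be allowed by orbital symmetry. The forecaster reasoned that a single concerted transition state would therefore carry the whole motion in one continuous stage, and it expected no stepwise path through a diradical. The forecaster argued that the barrier would come from two strong carbon-carbon single bonds, which would have to stretch before the new diene and carbon monoxide could repay the cost. It thought the methyl and pyridyl groups would influence the barrier only slightly, since neither would stand on an atom whose bond breaks. The forecaster reasoned that the two breaking bonds would not be equivalent. It pictured the pyridyl group on C6 delocalising the character that would develop at the end of the fragment C7-C5-C6. The forecaster concluded that C7-C2 should therefore run slightly ahead of C4-C2. It also assumed that the reaction would be roughly thermoneutral in electronic energy and that both bonds would be stretched at the saddle point. A transition state around the middle of the path should follow from that.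

Now the calculation. Energies are given in electronic energy at B3LYP-D3(BJ)/def2-SVP in the gas phase, unless something else is named, and a barrier is counted from the minimum at the reactant end of the path. By bond order is meant the Wiberg bond order in the IAO basis.

The atoms to watch on the climb are C2 and its two ring neighbours C4 and C7. At 23% of the stretch of the path in which the bonds change the electronic energy at B3LYP-D3(BJ)/def2-SVP in the gas phase is 37.5 kcal/mol above the minimum at the reactant end of the path, with C4-C2 at 1.74 Å (bond order 0.82), C7-C2 at 1.85 Å (0.75).

Where does the transition state lie? The transition state lies at 52% of the stretch of the path in which the bonds change. The same two ring bonds to C2 are what to read at the saddle point. At 52% of the stretch of the path in which the bonds change the electronic energy at B3LYP-D3(BJ)/def2-SVP in the gas phase is 55.9 kcal/mol above the minimum at the reactant end of the path, with C4-C2 at 2.08 Å (bond order 0.43), C7-C2 at 2.16 Å (0.38). At 52% of that stretch the path is not yet at its end: the energy there lies 25.3 kcal/mol above the minimum at the product end of the path. The step has a reaction energy of 30.6 kcal/mol in electronic energy between the minima at the two ends of the path at B3LYP-D3(BJ)/def2-SVP in the gas phase. At this level the step is more uphill than the roughly thermoneutral reaction that the forecaster assumed.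

How high is the saddle point? The calculation finds a 55.9 kcal/mol barrier in electronic energy above the minimum at the reactant end of the path at B3LYP-D3(BJ)/def2-SVP in the gas phase. Beside it stands a 57.4 kcal/mol barrier in electronic energy above the minimum at the reactant end of the path at ωB97M-V/def2-TZVP//B3LYP-D3(BJ)/def2-SVP in the gas phase. For the height of the climb, the blind forecast of 48.0 kcal/mol for the barrier in electronic energy above the minimum at the reactant end of the path at B3LYP-D3(BJ)/def2-SVP in the gas phase lies 7.9 kcal/mol under the calculated value. The blind forecast that the transition state would be central holds: judged by how far the bond changes have come, the transition state is central.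

Do the two ring bonds to C2 change together or one after the other? C7-C2 is half changed at 45% of the stretch of the path in which the bonds change, and C4-C2 is half changed at 49% of that stretch. C7-C2 and C4-C2 are about equally far along at the transition state. The blind forecast that C7-C2 would change before C4-C2 along the path stays open: the calculation does not settle it. As for the course of the whole motion, the forecast that the path would run in one stage holds: the path runs in one stage. B3LYP-D3(BJ)/def2-SVP puts this step's reaction energy too high: on the same geometries ωB97M-V/def2-TZVP gives +25.5 kcal/mol.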